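`COc1ccccc1[C:3]1([C:5](=O)[N:6]=[N+:1]=[N-:9])CC1`

Groups on the reacting atoms, straight from the drawing: C3 is a quaternary carbon of a cyclopropane, bonded to the two methylene groups of that ring, to an aryl ring and to the carbonyl carbon C5, as in `COc1ccccc1[C:3]1([C:5](=O)[N:6]=[N+:1]=[N-:9])CC1>>COc1ccccc1[C:3]1([N:6]=[C:5]=O)CC1.[N:1]#[N:9]`. As drawn, from left to right, this step is a Curtius rearrangement.

The aryl group on C3 is a phenyl ring with a methoxy group ortho to the point of attachment. C5 carries the carbonyl oxygen and is bonded on its other side to N6, the inner nitrogen of the azide. That azide is a chain of three nitrogens, N6, N1 and N9: N6 is joined to C5 by a single bond and to N1 by a double bond, N1 carries the formal plus charge, and N9 at the end carries the formal minus charge. The reactant is one neutral molecule, and the two charges sit on neighbouring atoms. The methoxy group, the aryl ring and the two methylene groups stand outside the list of bonds that change.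

Across the step, C3-C5 breaks and C3-N6 forms, so the cyclopropane carbon leaves the carbonyl carbon and ends up on the nitrogen. N6-N1 breaks as well, and that releases N1 and N9 as a separate molecule. C5-N6 rises to a double bond. N1-N9 rises to a triple bond. Two molecules come out of one: dinitrogen, and an isocyanate in which N6 stands between C3 and C5, with C5 bearing double bonds to both N6 and its oxygen, while C3 keeps its aryl group and its place in the cyclopropane.

The geometries come from B3LYP-D3(BJ)/def2-SVP; the barriers, electronic energies in the gas phase, count from the reactant at its lowest located minimum. At B3LYP-D3(BJ)/def2-SVP this step's barrier is 39.9 kcal/mol, at ωB97M-V/def2-TZVP 32.4 kcal/mol: a move by -7.5 kcal/mol. That move has a median of -8.0 kcal/mol in its class (203 steps computed alike) and runs from -9.1 kcal/mol to -7.2 kcal/mol in eight of ten: this step lies inside that span. A next step of this class computed alike: its barrier at B3LYP-D3(BJ)/def2-SVP plus the class's median, give or take 1.1 kcal/mol, is what to expect at ωB97M-V/def2-TZVP: it held in eight of ten or more of these steps. Held against this step: the sum, 31.9 kcal/mol, lies 0.5 kcal/mol from the barrier at ωB97M-V/def2-TZVP, 32.4 kcal/mol: inside the allowance.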